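Three bonds have to be dealt with in `CC(=O)[C:9]1=[CH:4][CH2:3]N(C)[CH2:6]1>>CC(=O)[c:9]1[cH:4][cH:3]n(C)[cH:6]1.[H][H]`: H3-H6 forms, and H3-C3 and C6-H6 break. Read the way a synthetic chemist reads a scheme, this is a dehydrogenation: a five-membered ring with one carbon-carbon double bond gives up two hydrogen atoms and comes out as a pyrrole, and a hydrogen molecule is the other product. No reagent stands on the left, only `CC(=O)C1=CCN(C)C1`; on the right stand `CC(=O)c1ccn(C)c1` and `[H][H]`.

Take the ring of the reactant atom by atom. It holds the nitrogen, C3, C4, C9 and C6. The nitrogen carries a methyl group and is bonded to C3 and to C6. C3 is bonded to C4, C6 is bonded to C9, and C4 and C9 share the double bond. C9 also carries the acetyl group. C3 and C6 are the two methylene carbons of the ring, and H3 on C3 and H6 on C6 are the two hydrogens that leave. They start on different carbons, with the nitrogen between those carbons, and they end up bonded to each other.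

What does the rest of the ring have to do? Written with localised double bonds, the product gives the answer. C3-C4 rises to a double bond and C9-C6 rises to a double bond, and C4-C9 drops to a single bond. The ring then holds two double bonds joined through C4-C9, with the nitrogen closing the ring between C3 and C6. The methyl group and the acetyl group are drawn alike on both sides of the arrow.

How high is the barrier to taking H3 and H6 off as one molecule?

No structure was relaxed in a solvent: each number there rests on single points at the gas-phase geometries and is set against the gas phase; energies are electronic, at B3LYP-D3(BJ)/def2-SVP, the barrier counted from the minimum at the reactant end of the path; 0.5 kcal/mol or less counts as about the same. The calculation gives this step a barrier of 44.8 kcal/mol in the gas phase. C3 and C6 each keep one hydrogen in the product. In acetonitrile the conductor-like model lowers the barrier by 0.9 kcal/mol and SMD lowers it by 0.7 kcal/mol. C4 keeps its one hydrogen on both sides of the reaction. In toluene the conductor-like model lowers the barrier by 0.5 kcal/mol and SMD lowers it by 0.2 kcal/mol: both count as about the same as in the gas phase. C9 bears no hydrogen on either side. In the conductor-like model the barrier comes out about the same in acetonitrile and in toluene: 0.4 kcal/mol apart. By charge is meant the IAO charge. The named atoms as drawn are H3 and H6 and the ring carbons C3, C4, C6 and C9, and the bonds that change at them are H3-H6, H3-C3, C6-H6, C3-C4, C9-C6 and C4-C9. Signs aside, the named atoms bear 0.21 e less charge at the transition state than at the reactant end of the path. In every 100 steps computed alike whose named atoms bear over 0.10 e less charge, signs aside, at the transition state, acetonitrile in the conductor-like model lowers the barrier in 31, raises it in 33 and leaves it about the same in 36: this step belongs to the 31 with the lower barrier; in SMD acetonitrile lowers this step's barrier.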